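What the forecaster could see was the structures, the bonds that change, the level and the medium; every number of the calculation stayed hidden from it. The structures are these: `CO[C:5]([CH2:8][C@H:7](c1ccccc1)[CH:6]=[CH2:3])=[CH2:9]>>CO[C:5](=[CH2:8])[CH2:9][CH2:3]/[CH:6]=[CH:7]\c1ccccc1`. The step drawn here, read from left to right, is a Cope rearrangement. Read along the chain of the reactant, C9 is doubly bonded to C5, which bears the methoxy group. C5 is joined to C8, C8 is joined to C7, which bears the phenyl group, and C7 is joined to C6, which is doubly bonded to C3. In the step, C7-C8 breaks and C3-C9 forms, C6-C7 rises to a double bond, C8-C5 rises to a double bond, C3-C6 drops to a single bond and C5-C9 drops to a single bond. At the transition state the reacting atoms form a ring of six atoms, in a boat.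

The forecaster reasoned that the boat would cost more than the other pericyclic arrangement because C5 and C6 would sit close together. The forecaster expected the methoxy group on C5 to pull the forming bond in. It reasoned that the phenyl group on C7 would let C7-C8 stretch further and would lower the barrier. The forecaster concluded that the cost of the boat and the help of the phenyl group would together fix the barrier. It expected the breaking bond to be the longer of the two at the transition state. The forecaster pictured that transition state as central.

The first question is the height of the climb. What follows is electronic energy at ωB97M-V/def2-TZVP on geometries from B3LYP-D3(BJ)/def2-SVP in the gas phase wherever nothing else is named, with each barrier counted from the minimum at the reactant end of the path. The path runs in one stage. The calculation gives a 47.2 kcal/mol barrier in electronic energy above the minimum at the reactant end of the path at ωB97M-V/def2-TZVP//B3LYP-D3(BJ)/def2-SVP in the gas phase. The blind forecast of 31.0 kcal/mol for the barrier in electronic energy above the minimum at the reactant end of the path at ωB97M-V/def2-TZVP//B3LYP-D3(BJ)/def2-SVP in the gas phase came out 16.2 kcal/mol too low. Next to that climb stands a reaction energy in electronic energy between the minima at the two ends of the path at ωB97M-V/def2-TZVP//B3LYP-D3(BJ)/def2-SVP in the gas phase that comes to 2.0 kcal/mol.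

The geometry of the saddle point comes next, and the forming bond opens it. Against a C3-C9 distance of 1.55 Å at the product end of the path, the calculation has a C3-C9 distance of 2.23 Å at the transition state. The forecast of 2.05 Å for C3-C9 came out 0.18 Å too short. The breaking bond starts from a C7-C8 distance of 1.56 Å at the reactant end of the path and reaches a C7-C8 distance of 2.25 Å at the transition state. The forecast of 2.18 Å for C7-C8 came out 0.07 Å too short, which counts as a hit. C3-C9 at the transition state, 2.23 Å, and C7-C8, 2.25 Å, are about the same.

The motion across the saddle point is described by a single imaginary frequency of 473i cm-1. Of the stretching of the two forming and breaking bonds in the imaginary mode, C3-C9 makes up 53%, and of the stretching of the two forming and breaking bonds in the imaginary mode, C7-C8 makes up 47%.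

The electronic description of the same structure needs its terms defined. The charges are IAO charges and the bond orders are of Wiberg's kind, in the IAO basis, at B3LYP-D3(BJ)/def2-SVP. The forming end of the ring carries -0.31 e on C3 at the reactant end of the path and -0.26 e on C3 at the transition state. Its other atom carries -0.41 e on C9 at the reactant end of the path and -0.33 e on C9 at the transition state. At the breaking bond, the calculation places -0.24 e on C8 at the reactant end of the path and -0.30 e on C8 at the transition state. Its other atom has -0.10 e on C7 at the reactant end of the path and -0.12 e on C7 at the transition state.

The bond orders complete the description, with C3-C9 with a bond order of 0.39 and C7-C8 with a bond order of 0.37. The remaining bonds of the ring show C6-C7 with a bond order of 1.40 and C8-C5 with a bond order of 1.40. Opposite them stand C3-C6 with a bond order of 1.49 and C5-C9 with a bond order of 1.40.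

How far have the two main bonds come? C3-C9 stands at 39% of its change in bond order, and C7-C8 stands at 61% of its change in bond order. At the transition state, C7-C8 is further along than C3-C9. On average the two forming and breaking bonds stand at 50% of their change in bond order at the transition state. On the place of the saddle point along the path, the blind forecast that the transition state would be central holds: the transition state is central.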